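Which groups sit on or next to the reacting atoms in `[CH:7]#[N+:6][NH-:8].CC(C)/[CH:2]=[CH:3]/[N+](=O)[O-]>>CC(C)[C@@H:2]1[CH:7]=[N:6][NH:8][C@H:3]1[N+](=O)[O-]`? In the alkene `CC(C)/[CH:2]=[CH:3]/[N+](=O)[O-]`, C2 carries an isopropyl group and one hydrogen, and C3 carries a nitro group and one hydrogen. The double bond is drawn with the isopropyl group and the nitro group trans to each other. In the nitrile imine `[CH:7]#[N+:6][NH-:8]`, C7 and N8 each carry one hydrogen, and N6 between them is bonded to these two atoms alone. The step drawn here, read from left to right, is a 1,3-dipolar cycloaddition of a nitrile imine to an alkene.

Where do the formal charges stand? N6 bears a positive charge and N8 a negative charge. The nitro group has its own pair of charges, on its nitrogen and on one of its oxygens. C2, C3 and C7 are drawn uncharged.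

Which bonds change? Two bonds form, and each joins an end of the nitrile imine chain to an end of the alkene double bond: C7-C2 forms, and N8-C3 forms. C7-N6 drops from a triple to a double bond, and C2-C3 drops to a single bond. No drawn bond breaks. At the transition state the reacting atoms C7, N6, N8, C3 and C2 form a ring of five atoms.

What is new in the product `CC(C)[C@@H:2]1[CH:7]=[N:6][NH:8][C@H:3]1[N+](=O)[O-]`? The two new bonds close a ring of five atoms, and the formal charges on N6 and N8 are gone. C2 now bears the isopropyl group, one hydrogen and the bond to C7; C3 bears the nitro group, one hydrogen and the bond to N8. C7 keeps its hydrogen and now has a double bond to N6, and N8 keeps its hydrogen.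

Geometries from B3LYP-D3(BJ)/def2-SVP; on them electronic energies in the gas phase, barriers from the complex of the two partners. From the separated molecules this step's barrier at B3LYP-D3(BJ)/def2-SVP reads 0.2 kcal/mol; they first bind to a complex 8.6 kcal/mol below them, and from that complex the barriers here are counted. One caution: in a basis of this size each partner borrows the other's basis functions once the two are close, which lowers the complex and the transition state by a few kcal/mol against the separated molecules (basis-set superposition).

This step's barrier reads 8.8 kcal/mol at B3LYP-D3(BJ)/def2-SVP and 8.9 kcal/mol at B3LYP-D3(BJ)/def2-TZVP, a move by +0.1 kcal/mol. Eight of ten of the 285 steps of its class computed alike show a move between +0.1 kcal/mol and +1.5 kcal/mol, with a median of +0.7 kcal/mol: this step lies at the lower edge of that span. The barrier at B3LYP-D3(BJ)/def2-SVP with the class's median added came within 0.8 kcal/mol of the barrier at B3LYP-D3(BJ)/def2-TZVP in eight of ten or more of these steps: allow for as much on a next step of the class. This step's own sum, 9.5 kcal/mol, misses its barrier at B3LYP-D3(BJ)/def2-TZVP by 0.6 kcal/mol: within the allowance; taken as it is, the barrier at B3LYP-D3(BJ)/def2-SVP misses that at B3LYP-D3(BJ)/def2-TZVP by 0.1 kcal/mol; this step is itself among the 285 steps counted.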